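`C/[C:5](C1OCCO1)=[S+:9]\[O-:2].OC[C:6]#[CH:3]>>C[C@:5]1(C2OCCO2)[S:9][O:2][CH:3]=[C:6]1CO`

`CCC/[C:5](C)=[S+:9]/[O-:2].OC[C:6]#[CH:3]>>CCC[C@:5]1(C)[S:9][O:2][CH:3]=[C:6]1CO`

The pair shown is made of two reactions of a single class: each time, from left to right as drawn, a 1,3-dipolar cycloaddition of a sulfine (a thiocarbonyl oxide) to an alkyne.

The 1,3-dioxolan-2-yl member and the propyl member share their alkyne, `[CH:3]#[C:6]CO`, which has a hydroxymethyl group on C6 and a hydrogen on C3. They also share the core of the sulfine on the left-hand side: C5 bears a methyl group and is doubly bonded to a positively charged S9, which in turn carries a negatively charged O2. The right-hand side of each reaction holds one molecule, with a five-membered ring of C5, S9, O2, C3 and C6. Two bonds are new there, C5-C6 and O2-C3, and each joins the former sulfine to the former alkyne. C5-S9 drops to a single bond, and C6-C3, drawn triple on the left-hand side, is drawn double on the right-hand side. The formal charges on S9 and O2 are gone. The one group that is changed is the second substituent on C5: in the 1,3-dioxolan-2-yl member it is a five-membered ring with two oxygen atoms, joined through the carbon between them, and in the propyl member an unbranched chain of three carbons. On the left-hand side this group stands on C5, the sulfine carbon doubly bonded to S9. On the right-hand side it stands on C5 again, now a ring carbon bonded to S9 and C6, and so it is attached directly to an atom whose bonds change.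

Right-hand side less left-hand side, taken between the separate, relaxed molecules of the two sides: that is either member's reaction energy; structures are not part of the comparison: reactants and products are those optimised at B3LYP-D3(BJ)/def2-SVP for both levels; the reaction energies compared are electronic ones, for the gas phase; a difference of 1.0 kcal/mol or less is too close to call; above that, the lower reaction energy is the more negative or less positive one. Taken at B3LYP/def2-SVP, the reaction energy is -60.8 kcal/mol in the 1,3-dioxolan-2-yl member's case and -53.7 kcal/mol in the propyl member's; the two differ by 7.1 kcal/mol, with the 1,3-dioxolan-2-yl member the lower. The 1,3-dioxolan-2-yl member's reaction energy at B3LYP-D3(BJ)/def2-SVP amounts to -69.7 kcal/mol, the propyl member's to -61.9 kcal/mol; the two differ by 7.8 kcal/mol, with the 1,3-dioxolan-2-yl member the lower. On paper, the propyl member's reaction forwards and the 1,3-dioxolan-2-yl member's backwards add up to an exchange, whose energy is the propyl member's reaction energy less the 1,3-dioxolan-2-yl member's. Between B3LYP/def2-SVP and B3LYP-D3(BJ)/def2-SVP the shifts in reaction energy are -8.9 kcal/mol for the 1,3-dioxolan-2-yl member, -8.2 kcal/mol for the propyl member; with its sign, the difference is +7.1 kcal/mol before and +7.8 kcal/mol after the change, 0.7 kcal/mol apart. For 617 counted pairs from 500 reactions of the class, this change of level shifts a reaction energy by 8.3 kcal/mol and the difference within a pair by 0.7 kcal/mol, median sizes; in eight pairs out of ten the difference changes by at most 1.3 kcal/mol; a lower member is named at B3LYP/def2-SVP in 467 pairs; at B3LYP-D3(BJ)/def2-SVP that member stays lower in 425, gives way in 1, and the call is too close in 41; this pair is one of the pairs counted for the class. If a further pair from the class is to be judged, the difference at B3LYP-D3(BJ)/def2-SVP can be put equal to the one at B3LYP/def2-SVP, a rule that is off by 1.3 kcal/mol or less eight times out of ten; of the 467 ranked pairs the ranking survives in 425; a difference changes by 0.7 kcal/mol in the median, a reaction energy on its own shifts by 8.3 kcal/mol: at least twice as much; agreement between the two settings is counted; the accuracy of either level is a separate matter. Held against that rule, this pair's difference changes by 0.7 kcal/mol, within the rule's 1.3 kcal/mol; the ranking is the same both times: the 1,3-dioxolan-2-yl member lies lower at B3LYP/def2-SVP and at B3LYP-D3(BJ)/def2-SVP.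

How often such an estimate holds was counted on some computed cases of the class; for further cases it may hold less often.

Oxidised sulfur needs a larger basis than def2-SVP. B3LYP-D3(BJ)/def2-SVP puts the reaction energies too low: on the same geometries ωB97M-V/def2-TZVP gives -55.9 kcal/mol for the 1,3-dioxolan-2-yl member and -49.3 kcal/mol for the propyl member.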